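All the forecaster had to work from were the two drawn molecules, the list of bonds that change, and the method and medium to be used. It saw no energy, no distance and no optimised geometry. The reaction is `CC1C[C:5]1=[CH2:1].[OH:9][CH2:3][NH2:8]>>CC1C[C:5]1([CH3:1])[NH2:8].[O:9]=[CH2:3]`, and partner A is `[NH2:8][CH2:3][OH:9]`, which bears C3, H9, N8 and O9, and partner B is `[CH2:1]=[C:5]1CC1C`, which bears C1 and C5. Reading the drawing, the hydroxyl hydrogen H9 leaves O9 and the new bond C1-H9 forms at the methylene end of the alkene. The amino nitrogen N8 leaves C3 and the new bond C5-N8 forms at the ring carbon. The two products are `C=O` and `CC1CC1(C)N`. The reacting atoms make a ring of six at the transition state.

The forecaster reasoned that four bonds changing at once would make the climb costly. It thought that turning the ring carbon C5 tetrahedral should make the alkene more willing to accept the new bond. The forecaster judged that this help would be offset by the price of breaking a carbon-nitrogen single bond, and that the carbonyl compound released would be a weak sink. For the moving hydrogen, the forecaster pictured a place roughly midway between oxygen and carbon, and it expected the hydrogen to stay somewhat closer to oxygen. The forecaster assumed that unfavourable bond bookkeeping would be balanced by the relief at the small ring, so that the transition state should be central.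

Now to the optimised saddle point, starting with the hydrogen in flight. On the carbon side the calculation finds C1-H9 at 1.69 Å at the transition state, against C1-H9 at 1.10 Å at the product end of the path. The blind forecast of 1.40 Å for C1-H9 at the transition state was 0.29 Å too short. On the oxygen side the bond starts as O9-H9 at 0.97 Å at the reactant end of the path, and the saddle point has O9-H9 at 1.07 Å at the transition state. For this second distance, the forecast of 1.20 Å for O9-H9 was 0.13 Å too long, which counts as a hit.

The nitrogen transfer is the other part of the six-membered ring. The computed structure shows C5-N8 at 1.72 Å and C3-N8 at 1.52 Å.

How far each bond has come is a question of bond orders; the charges are IAO charges and the bond orders are of Wiberg's kind, in the IAO basis, at B3LYP-D3(BJ)/def2-SVP. By that count, C5-N8 has covered 62% of the way to its product bond order at the transition state, while C3-N8 has covered 13% of the way to its product bond order. For the hydrogen pair, C1-H9 has covered 26% of the way to its product bond order and O9-H9 has covered 27% of the way to its product bond order. Over the whole set, the four forming and breaking bonds have made 32% of their change in bond order on average. As to where the saddle point lies on the path, the blind forecast that the transition state would be central does not hold: the saddle point is early.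

The sequence of events comes next. Along the path the bonds change in one stage. Within it, along the path O9-H9 and C1-H9 change together, and along the path C5-N8 changes before C3-N8.

The charges tell where electrons collect on the way up. The methylene carbon carries -0.32 e on C1 at the reactant end of the path and -0.62 e on C1 at the transition state. The nitrogen carries -0.56 e on N8 at the reactant end of the path and -0.30 e on N8 at the transition state.

That leaves the energies, and a word on convention: what follows is electronic energy at ωB97M-V/def2-TZVP on geometries from B3LYP-D3(BJ)/def2-SVP in the gas phase wherever nothing else is named, with each barrier counted from the complex of the two partners. From end to end the step has a reaction energy in electronic energy between the minima at the two ends of the path at ωB97M-V/def2-TZVP//B3LYP-D3(BJ)/def2-SVP in the gas phase that comes to -12.2 kcal/mol. Checked across three methods, the barrier in electronic energy above the complex of the two partners in the gas phase, always with the saddle point and the minima on both sides as optimised at B3LYP-D3(BJ)/def2-SVP, comes to 33.4 kcal/mol at B3LYP-D3(BJ)/def2-SVP, 35.3 kcal/mol at M06-2X/def2-TZVP and 35.0 kcal/mol at ωB97M-V/def2-TZVP. The blind forecast of 36.0 kcal/mol for the barrier in electronic energy above the complex of the two partners at ωB97M-V/def2-TZVP//B3LYP-D3(BJ)/def2-SVP in the gas phase was 1.0 kcal/mol too high, which counts as a hit.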